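The forecaster could see the drawn structures, the list of bonds that change, and the method and medium to be used. It could see no geometry of the saddle point, no bond order and no energy. The reactant is `C=[C:1](/[CH:3]=[CH:4]\C)[CH2:7][NH2:5]`, a primary amine whose methylene carbon C7 is attached to C1. C1 also carries a terminal methylene group and is bonded to C3, which is doubly bonded to C4. The products are `[NH:5]=[CH2:7]` and `C=[C:1]=[CH:3][CH2:4]C`. Between reactant and products, C4-H5 forms, N5-H5 breaks and C7-C1 breaks. In the drawn structures C7-N5 rises to a double bond, C1-C3 rises to a double bond, and C3-C4 drops to a single bond. The reacting atoms H5, N5, C7, C1, C3 and C4 close a ring of six atoms at the transition state.

The forecaster reasoned that the carbon-carbon bond to be broken should be strong, since one of its ends is an unsaturated carbon. It argued that the hydrocarbon product would give up the conjugation of the reactant for a cumulated pair of double bonds. The forecaster thought that both fragments would lie high in energy. It reasoned further that the new pi bond at C1 should stand perpendicular to the one present there, so that the neighbouring double bond would have to twist out of conjugation at a cost. In the forecaster's view the amine hydrogen was a reluctant one to give away. The forecaster concluded that these penalties should place the barrier above the value it assumed for simpler amines of this kind. The forecaster inferred that a saddle point before such costly products should look like them. It expected the carbon-carbon bond to be heavily stretched there. It expected the hydrogen to stand at or beyond the middle of its transfer.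

The RGD1 data set reports no path followed from this saddle point at a DFT level; it assigned the saddle point to this reaction with a trained classifier. The saddle point and the energies are the set's: electronic energies at B3LYP-D3/TZVP in the gas phase, each side as the set optimised it, each molecule on its own. Ours, at B3LYP-D3(BJ)/def2-SVP on the set's geometries, are the bond orders (Wiberg, IAO basis) and the IAO charges.

The geometry of the saddle point comes next, beginning with the heavy-atom bond that breaks. The optimised structure has a C7-C1 distance of 2.19 Å at the transition state. On this separation, the forecast of 2.20 Å for C7-C1 came out 0.01 Å too long, which counts as a hit. The hydrogen sits between its two partners: the same structure shows an N5-H5 distance of 1.33 Å and a C4-H5 distance of 1.35 Å. For the bond from nitrogen to hydrogen, the forecast of 1.35 Å for N5-H5 came out 0.02 Å too long, which counts as a hit.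

Bond orders describe the same picture in another currency. Among the bonds of the ring that are made or broken, the analysis finds C4-H5 with a bond order of 0.45, and the bond order of C7-C1 at the transition state, 0.37, is smaller than that of N5-H5, 0.44. The three bonds that only change their order appear as C7-N5 with a bond order of 1.51 at the transition state, C1-C3 with a bond order of 1.51 and C3-C4 with a bond order of 1.31.

These values can be set against those of reactant and product, bond by bond. For the hydrogen's two bonds, C4-H5 stands at 48% of its change in bond order at the transition state, and N5-H5 stands at 53% of its change in bond order. For the carbon-carbon bond, C7-C1 stands at 63% of its change in bond order. Over the set, on average the three forming and breaking bonds stand at 55% of their change in bond order. As to where the saddle point stands between the two sides, the blind forecast that the transition state would be late does not hold: the transition state is central.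

The energies remain. The two sides of the step are separated by a 30.8 kcal/mol reaction energy. The back reaction of imine and allene has a reverse barrier above the separate products that comes to 27.2 kcal/mol. In the forward direction the calculation gives a barrier above the reactant that comes to 58.0 kcal/mol. The blind forecast of 62.0 kcal/mol for the barrier came out 4.0 kcal/mol too high.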